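A: Look at what sits around the reacting atoms in `[H]/N=[CH:6]\[CH2:2][CH:3](N)[O:8]C`. C3 bears an amino group and the methoxy oxygen O8. C2 is a methylene between C3 and C6. C6 is the carbon of an imine whose nitrogen bears a hydrogen.

B: And the products are `N[CH:3]=[CH2:2]` and `[H]/N=[CH:6]\[O:8]C`. Which bonds have to change?

A: C3-O8 breaks and C2-C6 breaks, while C6-O8 forms. C3-C2 rises to a double bond. The methoxy group is on C3 in the reactant and on C6 in the product.

B: So C2, C3, O8 and C6 make up a ring of four atoms at the saddle point. How far apart are these atoms there?

A: For the geometry the calculation gives 1.69 Å for C6-O8 and 1.67 Å for C2-C6 and 2.27 Å for C3-O8 at the transition state.

B: Distances alone do not tell how much of each bond remains. What measure do you use?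

A: A word on terms: by bond order is meant the Wiberg bond order in the IAO basis, by charge the IAO charge, at B3LYP-D3(BJ)/def2-SVP on the data set's geometries. On that measure the calculation finds a bond order of 0.17 for C3-O8 at the transition state, and a bond order of 0.74 for C2-C6.

B: And the new bond from the oxygen to the imine carbon?

A: The calculation gives a bond order of 0.57 for C6-O8.

B: Which of the three has made the greatest share of its change?

A: As shares: C3-O8 stands at 82% of its change in bond order, and C6-O8 stands at 53% of its change in bond order. For the carbon-carbon bond, C2-C6 stands at 27% of its change in bond order.

B: Then how do the two breaking bonds compare?

A: By these shares, at the transition state, C2-C6 is less advanced than C3-O8.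

B: How evenly is the change spread over the bonds?

A: The calculation gives a synchronicity of 0.74 at the transition state.

B: With the oxygen held by so little bond order to C3, what charge does it carry, and what is left on C3?

A: The calculation puts a charge of -0.51 e on O8 at the transition state, and a charge of 0.13 e on C3.

B: Does the saddle point look like the reactant or like the products?

A: On the average of the bonds, the three forming and breaking bonds have made 54% of their change in bond order on average at the transition state, and this is a central transition state.

B: Now the energies. Under what convention?

A: The convention: what follows is electronic energy at B3LYP-D3/TZVP in the gas phase wherever nothing else is named, with each barrier counted from the reactant as the data set optimised it on its own. The energies are the RGD1 data set's own, at B3LYP-D3/TZVP; the set assigned the saddle point to this reaction with a trained classifier and reports no path followed from it at a DFT level; bond orders and charges are ours, at B3LYP-D3(BJ)/def2-SVP on the data set's geometries.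

B: How high is the climb?

A: The calculation gives a barrier of 58.6 kcal/mol in electronic energy at B3LYP-D3/TZVP in the gas phase (above the reactant as the data set optimised it on its own).

B: How do the two sides compare?

A: The calculation gives a reaction energy of 12.2 kcal/mol in electronic energy at B3LYP-D3/TZVP in the gas phase (between the molecules of the two sides, each as the data set optimised it on its own).

B: And the way back, from the two fragments?

A: For that direction the calculation gives a reverse barrier of 46.3 kcal/mol in electronic energy at B3LYP-D3/TZVP in the gas phase (above the separate products, each as the data set optimised it on its own).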